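What is the barrier of this step, and which numbers can stand under that name for one and the same saddle point?

The step as drawn is `c1ccc([C:6]#[N+:9][S-:2])cc1.COC[CH:3]=[CH2:4]>>COC[C@@H:3]1[S:2][N:9]=[C:6](c2ccccc2)[CH2:4]1`. On the left the phenyl group sits on C6, which is joined to N9, and N9 is joined to S2; N9 bears the formal positive charge and S2 the formal negative one. In the other molecule the methoxymethyl group sits on C3, and its neighbour C4 is a methylene end. As drawn, from left to right, this step is a 1,3-dipolar cycloaddition of a nitrile sulfide to an alkene. Two bonds form, C6-C4 and S2-C3. C4-C3 drops to a single bond, and C6-N9 drops from a triple to a double bond. The drawn product holds a five-membered ring.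

From these structures the forecaster reasoned that the nitrile sulfide would be a high-energy dipole with weak sulfur-nitrogen multiple bonding. Such a dipole should have little stabilisation to give up on the way to the transition state. The forecaster judged that the phenyl group on C6 would extend conjugation without raising the barrier much. It assumed that the methoxymethyl group would leave the alkene close to an unactivated olefin. The forecaster argued that two pi bonds would be traded for two new sigma bonds. It reasoned that the weakly stabilised dipole should make the step release more energy than additions of more stable dipoles.

For the energies, energies are given in electronic energy at ωB97M-V/def2-TZVP//B3LYP-D3(BJ)/def2-SVP in the gas phase and a barrier is counted from the separated molecules, unless something else is named. The calculation finds a 9.1 kcal/mol barrier above the separated molecules, in electronic energy at ωB97M-V/def2-TZVP//B3LYP-D3(BJ)/def2-SVP in the gas phase. The blind forecast of 9.0 kcal/mol for the barrier in electronic energy above the separated molecules at ωB97M-V/def2-TZVP//B3LYP-D3(BJ)/def2-SVP in the gas phase turned out 0.1 kcal/mol too low, which counts as a hit.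

Each further kind of energy starts from this bare electronic value. Zero-point energy is the vibrational energy that a molecule keeps even in its lowest vibrational state. With that term the saddle point has a 10.2 kcal/mol barrier above the separated molecules, in electronic energy with zero-point energy at ωB97M-V/def2-TZVP//B3LYP-D3(BJ)/def2-SVP in the gas phase. Enthalpy gives a 9.8 kcal/mol barrier above the separated molecules, in enthalpy at ωB97M-V/def2-TZVP//B3LYP-D3(BJ)/def2-SVP in the gas phase. The step next shows a 21.9 kcal/mol barrier above the separated molecules, in free energy (harmonic, 1 atm) at ωB97M-V/def2-TZVP//B3LYP-D3(BJ)/def2-SVP in the gas phase. Treating the low modes after Grimme yields a 23.0 kcal/mol barrier above the separated molecules, in free energy (low modes after Grimme, 1 atm) at ωB97M-V/def2-TZVP//B3LYP-D3(BJ)/def2-SVP in the gas phase. The standard state is the last choice of this kind. Under the second standard state the step has a 20.0 kcal/mol barrier above the separated molecules, in free energy (harmonic, 1 M) at ωB97M-V/def2-TZVP//B3LYP-D3(BJ)/def2-SVP in the gas phase. The Grimme treatment under that state brings a 21.1 kcal/mol barrier above the separated molecules, in free energy (low modes after Grimme, 1 M) at ωB97M-V/def2-TZVP//B3LYP-D3(BJ)/def2-SVP in the gas phase.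

So far every count began at the separated molecules. The other starting point is the complex that the two partners form. From there the climb comes out as a 16.1 kcal/mol barrier above the complex of the two partners, in electronic energy at ωB97M-V/def2-TZVP//B3LYP-D3(BJ)/def2-SVP in the gas phase. The same start yields a 17.4 kcal/mol barrier above the complex of the two partners, in free energy (harmonic, 1 atm) at ωB97M-V/def2-TZVP//B3LYP-D3(BJ)/def2-SVP in the gas phase. How far apart do the two zeros lie? Counted from the complex of the two partners the barrier in electronic energy at B3LYP-D3(BJ)/def2-SVP in the gas phase is 9.7 kcal/mol higher than counted from the separated molecules. The depth of the complex is no sharp number here: in a double-zeta basis close partners borrow each other's basis functions, and that lowers both the complex and the transition state by a few kcal/mol against the separated molecules.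

Where does the step lead? The path ends with a reaction energy that comes to -46.6 kcal/mol between the minima at the two ends of the path, in electronic energy at ωB97M-V/def2-TZVP//B3LYP-D3(BJ)/def2-SVP in the gas phase. The step also shows a reaction energy that comes to -36.8 kcal/mol between the minima at the two ends of the path, in electronic energy at B3LYP-D3(BJ)/def2-SVP in the gas phase. The two sides have a reaction energy that comes to -54.7 kcal/mol between the separate, relaxed molecules of the two sides, in electronic energy at ωB97M-V/def2-TZVP//B3LYP-D3(BJ)/def2-SVP in the gas phase. The blind forecast of -52.0 kcal/mol for the reaction energy in electronic energy between the separate, relaxed molecules of the two sides at ωB97M-V/def2-TZVP//B3LYP-D3(BJ)/def2-SVP in the gas phase turned out 2.7 kcal/mol too high.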